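`CCC(=O)[C@H:8]1[CH2:1][C:7](C(F)(F)F)=[N:6]1`

Let's begin with what stays the same, and keep your eye on the ring. Both reactants are four-membered rings with one nitrogen and three carbons. Walk round it: C8 is bonded to C1, C1 to C7, C7 to N6 by a double bond, and N6 back to C8. C7 carries a trifluoromethyl group in both reactions, and C1 is a plain methylene. Here is the propanoyl member as drawn: `CCC(=O)[C@H:8]1[CH2:1][C:7](C(F)(F)F)=[N:6]1>>CCC(=O)/[CH:8]=[N:6]/[C:7](C(F)(F)F)=[CH2:1]`. What happens to the ring? C1-C8 breaks, and the ring opens to a chain. Along that chain C1-C7 rises to a double bond, C7-N6 drops to a single bond, and N6-C8 rises to a double bond. The other reaction runs the same way, starting from `COC(=O)c1ccc([C@@H]2CC(C(F)(F)F)=N2)cc1`.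

So what has been changed? One group, the one on C8: propanoyl in one member, 4-(methoxycarbonyl)phenyl in the other. Notice where it sits. C8 is itself a reacting atom, one end of the bond that breaks, and the group is attached directly to it. That leaves you with some open questions. What does the swap do to the barrier? What does it do to the breaking bond at the transition state? What charge do you find on the two ends of that bond? Where does each reaction end?

A word on the energies: the level is ωB97M-V/def2-TZVP//B3LYP-D3(BJ)/def2-SVP in the gas phase and the energies are given in electronic energy, unless something else is named; a barrier is counted from the reactant at its lowest located minimum. Now the barrier itself: going from the propanoyl member to the 4-(methoxycarbonyl)phenyl member lowers the barrier in electronic energy above the reactant at its lowest located minimum at ωB97M-V/def2-TZVP//B3LYP-D3(BJ)/def2-SVP in the gas phase by 5.0 kcal/mol, from 35.5 kcal/mol to 30.5 kcal/mol.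

Put the two transition states next to each other. The changed group stands on C8, and C1-C8 is the bond to ask about. How long has it become? C1-C8 at the transition state of the propanoyl member, 2.11 Å, and that bond at the transition state of the 4-(methoxycarbonyl)phenyl member, 2.09 Å, are about the same.

Turn to the charges. By bond order is meant the Wiberg bond order in the IAO basis, by charge the IAO charge, at B3LYP-D3(BJ)/def2-SVP. You start at C8, the atom that bears the group: the charge on C8 at the transition state of the 4-(methoxycarbonyl)phenyl member, 0.04 e, is more positive than that at the transition state of the propanoyl member, -0.01 e. Then look at the methylene end of the same bond: the charge on C1 at the transition state of the propanoyl member, -0.30 e, is more positive than that at the transition state of the 4-(methoxycarbonyl)phenyl member, -0.34 e.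

Where on the path does each saddle point stand? The transition state is central in both members.

And where does each reaction finish, once the chain is open? The reaction energy in electronic energy between the separate, relaxed molecules of the two sides at ωB97M-V/def2-TZVP//B3LYP-D3(BJ)/def2-SVP in the gas phase for the 4-(methoxycarbonyl)phenyl member, -7.6 kcal/mol, is lower than that for the propanoyl member, -4.0 kcal/mol.

Last, take the method that produced the geometries: the barrier in electronic energy above the reactant at its lowest located minimum at B3LYP-D3(BJ)/def2-SVP in the gas phase for the propanoyl member, 31.7 kcal/mol, is higher than that for the 4-(methoxycarbonyl)phenyl member, 26.2 kcal/mol.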